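`c1cc(cc[c:6]1[NH:7][C:4]([C@H:3]([CH3:5])Cl)=[O:2])C1=NNC([C@@H](C1)C)=O`

I start with the rings. A benzene ring joins by a single bond to the imine carbon of a dihydropyridazinone ring, and that ring also carries a methyl group. At the opposite position, the benzene ring holds the amide nitrogen N7 through its ring carbon C6.

`c1cc(cc[c:6]1[NH:7][C:4]([C@H:3]([CH3:5])Cl)=[O:2])C1=NNC([C@@H](C1)C)=O`

On the other side of N7 I find the carbonyl carbon C4, bearing O2 and C3. C3 carries chlorine and the methyl carbon C5. The moving part is C4-N7. The step is a turn around the bond from carbon to nitrogen in an N-aryl amide. The side of O2 is held by H7 before the turn and by C6 after the turn. The origin of both geometries and energies is the neural network potential OrbMol v2.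

The forecaster read the form before the turn as the less favoured cis form of a secondary amide, and the form after the turn as the usual trans anilide. Before the turn, the aryl ring crowded the branched carbon bearing chlorine and methyl, and it had to twist out of plane and lose conjugation. After the turn, the ring could lie nearly flat with the amide, with a weak contact between an ortho ring hydrogen and O2 and perhaps a mild contact between H7 and the chlorine. The motion was therefore judged to run downhill. The forecaster traced the barrier to breaking the overlap between the nitrogen lone pair and the carbonyl, starting from a simple secondary amide in its trans form. The aryl group competed for that lone pair and weakened the partial double bond, the chlorine on C3 strengthened it slightly, and the energy gap between the forms was then subtracted to reach the cis side. At the transition state the lone pair stopped donating, and C4-N7 was taken to stretch almost to a single bond.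

Now I open the calculation. Counting starts at the first minimum, with gas-phase electronic energy, except where stated. I find a saddle point 13.3 kcal/mol above the start in electronic energy. One initial conformer lies behind the barrier. The guess for the barrier in electronic energy, 13.5 kcal/mol, proved 0.2 kcal/mol too high. I get 13.2 kcal/mol as the free energy of activation at 298 K (low modes after Grimme). I also note 17.9 kcal/mol in electronic energy for the reverse step.

Now the end point. The step ends 4.6 kcal/mol below its start in electronic energy. On the end minus the start in electronic energy the forecaster said -4.5 kcal/mol, which is 0.1 kcal/mol too high. In free energy at 298 K, the end minus the start is -3.9 kcal/mol.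

Now I watch the geometry. At the transition state C4-N7 comes to 1.44 Å; it is 1.37 Å before the turn and 1.35 Å after the turn. For the axis at the saddle point the forecast was 1.43 Å, 0.01 Å too short. At the saddle point C4-O2 reads 1.20 Å; it is 1.21 Å before the turn and 1.22 Å after the turn. Before the turn the sum of the three bond angles at N7 is 359°, at the saddle point about 345°, after the turn 360°. Only one of the two ways over the top was calculated.

I follow the torsions next. The dihedral angle O2-C4-N7-H7 moves from about 5° through 68° at the transition state to about 180°. The torsion angle O2-C4-N7-C6 moves from about 180° before the turn to -66° at the transition state and to about 0° after the turn. N7-C6 turns as well on the way. Then I look toward the branched carbon. The torsion angle C5-C3-C4-O2 reads 9° at the saddle, against about 20° before the turn and about -65° after the turn. A turn about C3-C4 comes with the motion. At the transition state H7 and C6 straddle the carbonyl plane and lean toward O2. I finish with the origin of these numbers. The potential approximates ωB97M-V/def2-TZVPD.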